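`C[N+:6](C)([C@H:7](C1CC1)[CH:3]=[CH2:4])[O-:1]`

Two methyl groups, the oxygen O1 and the carbon C7 sit on the nitrogen N6 of the reactant in the reaction drawn as `C[N+:6](C)([C@H:7](C1CC1)[CH:3]=[CH2:4])[O-:1]>>C[N:6](C)[O:1][CH2:4]/[CH:3]=[CH:7]/C1CC1`. The step drawn here, read from left to right, is a [2,3]-Meisenheimer rearrangement of an allylic amine oxide. N6 carries a formal positive charge and O1 a formal negative charge. C7 is a stereocentre as drawn: it bears one hydrogen and a cyclopropyl group and is also joined to the vinyl group, in which C3 bears one hydrogen and C4 is the methylene end. The reacting atoms make up an open chain that runs from O1 through N6, C7 and C3 to C4. In the step, the C4-O1 bond forms and the C7-N6 bond breaks. The C3-C7 bond rises to a double bond and the C4-C3 bond drops to a single bond. In the neutral product, O1 links N6 to the methylene carbon C4, and the new double bond is drawn trans, with C4 and the cyclopropyl group on opposite sides. One level throughout, B3LYP-D3(BJ)/def2-SVP, gas phase, geometries and harmonic frequencies included; in this class one molecule passes through the saddle point; each barrier is taken from the reactant at its lowest located minimum. A barrier with zero-point energy is the electronic barrier plus the change in the energy that vibrations retain at absolute zero. This step's barrier is 9.9 kcal/mol in electronic energy and 8.7 kcal/mol with zero-point energy: a correction of -1.2 kcal/mol. 91 of this class's steps give a median correction of -1.5 kcal/mol; their middle four fifths span -1.9 kcal/mol to -0.9 kcal/mol; the step told here lies inside that range. The rule to carry over: electronic barrier less 1.5 kcal/mol gives the barrier with zero-point energy, within 0.6 kcal/mol for at least four in five counted steps. Applied here the rule yields 8.4 kcal/mol, the calculation 8.7 kcal/mol; that leaves 0.3 kcal/mol, which is inside the margin. This step's electronic barrier is better taken from ωB97M-V/def2-TZVP, which on the same geometries gives 20.9 kcal/mol.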